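In `COC(OC)[C@@H:4]1[CH2:6][C@@H:7]2[CH:11]=[CH:10][C@H:3]1[CH:5]=[CH:1]2>>COC(OC)[CH:4]=[CH2:6].[cH:7]1[cH:11][cH:10][cH:3][cH:5][cH:1]1`, the bonds to be broken are C7-C6 and C3-C4. The step drawn here, read from left to right, is a retro-Diels-Alder loss of an alkene from a bicyclooctadiene to an arene. No bond arises between atoms that are unbonded in the reactant. The reactant is a bicyclic diene with two bridgehead carbons, C3 and C7, each bearing one hydrogen. Three two-carbon bridges join them: one through the double bond C11-C10, one through the double bond C5-C1, and one through the saturated pair C4 and C6. C6 is a methylene carbon. C4 bears one hydrogen and a dimethoxymethyl group, whose central carbon carries two methoxy groups. C3, C4 and C7 are stereocentres as drawn, and the products have none. The saturated bridge departs as the alkene `[CH2:6]=[CH:4]C(OC)OC`, in which C4-C6 rises to a double bond, with C4 as the substituted end and C6 as a methylene end. The remaining six carbons, C7, C11, C10, C3, C5 and C1, make up the ring of benzene, `c1ccccc1`, where each bears one hydrogen. Barriers are heights above the reactant at its lowest located minimum; the geometries are those optimised in the gas phase, and a solvent model enters by single-point energies on them; one level serves throughout, B3LYP-D3(BJ)/def2-SVP, and the energies are electronic. In the gas phase this step's barrier is 28.5 kcal/mol; in a conductor-like polarizable continuum model of toluene it is 28.4 kcal/mol, a shift of -0.1 kcal/mol with the change of medium. In the class as counted, 158 steps, this change of medium moves the barrier by -0.4 kcal/mol in the median; -0.6 kcal/mol to -0.1 kcal/mol covers eight of ten steps; this step, itself counted, lies at the upper edge of that span. As for a further step of this class, to get the barrier in the conductor-like model of toluene, take 0.4 kcal/mol off the one in the gas phase, plus or minus 0.3 kcal/mol, the farthest that the span runs from its median; what the margin covers is the shift's spread among the counted steps, not a model's error; with 0.3 kcal/mol of margin on 0.4 kcal/mol, eight cases of ten share the sign of the shift, while its size runs from -0.6 kcal/mol to -0.1 kcal/mol. Carried out on this step, the rule gives 28.5 kcal/mol less 0.4 kcal/mol, that is 28.1 kcal/mol; the calculation in the conductor-like model of toluene gives 28.4 kcal/mol; the two lie 0.3 kcal/mol apart, inside the margin; with nothing taken off the gap would be 0.1 kcal/mol: on this step the rule does worse than leaving the barrier as it is.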